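The phenoxy member: `O=[C:3]([CH:6]=[N+:1]=[N-:7])[CH2:8]Oc1ccccc1>>[N:7]#[N:1].O=[C:3]=[CH:6][CH2:8]Oc1ccccc1`

The 1,3-dioxolan-2-yl member: `O=[C:3]([CH:6]=[N+:1]=[N-:7])[CH2:8]C1OCCO1>>[N:7]#[N:1].O=[C:3]=[CH:6][CH2:8]C1OCCO1`

Taken from left to right as drawn, the one reaction is a Wolff rearrangement and so is the other.

One thing differs between the two structures: the group on C8, a phenoxy group in the phenoxy member and a 1,3-dioxolan-2-yl group in the 1,3-dioxolan-2-yl member. Left-hand side, each member: one molecule, with the carbonyl carbon C3 carrying C8 on one side and C6 on the other, C6 doubly bonded to N1, and N1 doubly bonded to N7; N1 has a formal plus charge, N7 a formal minus. Right-hand side, each member: two molecules, dinitrogen from N7 and N1, and a ketene in which C3 is doubly bonded to its oxygen and to C6. The bond changes are the same in both: C8-C6 forms, C8-C3 breaks, C6-N1 breaks, C3-C6 rises to a double bond, and N1-N7 rises to a triple bond. The formal charges are gone on the right. The varied group sits directly on C8, an atom whose bonds change: C8 is bound to C3 on the left and to C6 on the right. The phenoxy group is attached through its oxygen atom. The 1,3-dioxolan-2-yl group is a five-membered ring, attached through the carbon between its two oxygens.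

The level B3LYP-D3(BJ)/def2-SVP and electronic energy are common to the four reaction energies; in the solvent model no structure is relaxed again: reactants and products stand as optimised in the gas phase; a reaction energy is, for both members, the difference between the separate, relaxed molecules of the two sides, left-hand side subtracted from right-hand side; lower means more negative or less positive, and a lower member is named only where the two differ by more than 1.0 kcal/mol. Taken in the gas phase, the reaction energy is -21.8 kcal/mol in the phenoxy member's case and -23.7 kcal/mol in the 1,3-dioxolan-2-yl member's; the difference comes to 1.9 kcal/mol, and the lower value belongs to the 1,3-dioxolan-2-yl member. The phenoxy member's reaction energy in a conductor-like polarizable continuum model of toluene amounts to -21.0 kcal/mol, the 1,3-dioxolan-2-yl member's to -22.1 kcal/mol: a difference of 1.1 kcal/mol, and the 1,3-dioxolan-2-yl member lies lower. The difference, the 1,3-dioxolan-2-yl member's reaction energy less the phenoxy member's, is itself a reaction energy: that of a formal exchange, the 1,3-dioxolan-2-yl member's reaction run forwards and the phenoxy member's run backwards. The step from the gas phase to the conductor-like model of toluene changes the reaction energy of the phenoxy member by +0.8 kcal/mol and that of the 1,3-dioxolan-2-yl member by +1.6 kcal/mol; with its sign, the difference is -1.9 kcal/mol before and -1.1 kcal/mol after the change, 0.8 kcal/mol apart. For this class the count runs over 135 pairs, which draw on 108 reactions: signs aside, the median is 1.4 kcal/mol for a reaction energy's shift and 0.3 kcal/mol for a difference's change, and 0.6 kcal/mol bounds the change in eight pairs out of ten; for the 63 pairs that can be ranked in the gas phase, the ranking in the conductor-like model of toluene is the same in 58, reversed in none and too close to call in 5; this pair was itself counted. On a further pair from this class, estimate the difference in the conductor-like model of toluene by the one in the gas phase; eight times out of ten the two lie within 0.6 kcal/mol; the ranking is kept in 58 of 63 ranked pairs; the 0.3 kcal/mol of a difference compares with 1.4 kcal/mol for a reaction energy on its own: at least double; agreement between the two settings is counted; the accuracy of the continuum model is a separate matter. For this pair the rule is off by 0.8 kcal/mol, a miss outside the 0.6 kcal/mol that covers eight pairs in ten; and the 1,3-dioxolan-2-yl member keeps the lower reaction energy from the gas phase to the conductor-like model of toluene.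

How often such an estimate holds was counted on some computed cases of the class; for further cases it may hold less often.

The gas-phase reaction energies are better taken from ωB97M-V/def2-TZVP, which on the same geometries gives -33.1 kcal/mol for the phenoxy member and -35.3 kcal/mol for the 1,3-dioxolan-2-yl member.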